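`C/[N:8]=[C:1](\c1ccncc1)[N-:4][N+:3]#[C:5]c1ccccc1`

How high is the barrier of the step drawn below, and what margin belongs on a further step of its class? A methyl group sits on N8, a pyridine ring sits on C1, bound through the ring carbon opposite its nitrogen, and a phenyl ring sits on C5: `C/[N:8]=[C:1](\c1ccncc1)[N-:4][N+:3]#[C:5]c1ccccc1>>C[n:8]1[c:1](-c2ccncc2)[n:4][n:3][c:5]1-c1ccccc1`. As drawn, from left to right, this step is a ring closure of an N-imidoyl nitrile imine to a 4H-1,2,4-triazole.

The reactant `C/[N:8]=[C:1](/[N-:4][N+:3]#[C:5]c1ccccc1)c1ccncc1` holds an open chain of five atoms that runs N8, C1, N4, N3, C5. C1 carries a double bond to N8 and a single bond to N4. N4 bears the formal negative charge and is joined by a single bond to N3. N3 bears the formal positive charge and is joined by a triple bond to C5. N8 and C5 are the two ends of this chain, and in the reactant they share no bond. N8 has the methyl carbon and C1 as its neighbours, while C5 has N3 and the phenyl ring.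

One bond forms: C5-N8, which joins the two ends of the chain. C5-N3 drops to a double bond. C1-N8 drops to a single bond. N4-C1 rises to a double bond. In the product `C[n:8]1[c:5](-c2ccccc2)[n:3][n:4][c:1]1-c1ccncc1` the new feature is a five-membered ring, in which N8 now bears the methyl group, C1 and C5, and in which N4 and N3 carry no formal charge.

The two barriers are taken from the reactant at its lowest located minimum; one level serves throughout, B3LYP-D3(BJ)/def2-SVP, for geometries and harmonic frequencies too; free energies are for an ideal gas at 1 atm, 298.15 K; in this class one molecule passes through the saddle point. To the electronic barrier are added the changes in zero-point energy and thermal enthalpy and the entropy term, which is minus the temperature times the change in entropy. This step has an electronic barrier of 4.5 kcal/mol; in free energy it stands at 5.4 kcal/mol: a correction of +0.9 kcal/mol. By itself the entropy term is +1.8 kcal/mol: on one molecule's way to the saddle point, translation and nearly all rotation stay as they were. 65 steps counted for the class: a median correction of +0.6 kcal/mol, four in five between 0.0 kcal/mol and +1.2 kcal/mol; this step's correction lies inside that range. For a further step of the class: its electronic barrier plus 0.6 kcal/mol, margin 0.6 kcal/mol: enough in at least four of five counted steps. Tried on this step: 4.5 kcal/mol and 0.6 kcal/mol add up to 5.1 kcal/mol; the calculation gives 5.4 kcal/mol: 0.3 kcal/mol off, inside the margin.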